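`CC(=O)[N-:2][N+:6](C)=[CH2:9].C[CH:5]=[CH2:4]`

An acetyl group on N2, a methyl group on N6 and a methyl group on C5 are the substituents at the reacting atoms in `CC(=O)[N-:2][N+:6](C)=[CH2:9].C[CH:5]=[CH2:4]>>CC(=O)[N:2]1[N:6](C)[CH2:9][C@@H:5](C)[CH2:4]1`. As drawn, from left to right, this step is a 1,3-dipolar cycloaddition of an azomethine imine to an alkene. One reactant, `[CH2:9]=[N+:6](C)[N-:2]C(C)=O`, contains a chain of three heavy atoms: N2, N6 and C9. N2 carries a formal negative charge and is bonded to the carbonyl carbon of the acetyl group as well as to N6. N6 carries a formal positive charge and bears its methyl group. C9 is a methylene carbon with two hydrogens, joined to N6 by a double bond. The other reactant, `[CH2:4]=[CH:5]C`, is propene: C5 bears the methyl group and one hydrogen, C4 is the methylene end with two hydrogens, and a double bond joins the two carbons. Two bonds form between the molecules. C9-C5 joins the methylene carbon of the chain to the methyl-bearing carbon of the alkene, and N2-C4 joins the acetyl-bearing nitrogen to the methylene end of the alkene. C9-N6 drops to a single bond, and C5-C4 drops to a single bond. The nitrogen-nitrogen bond stands on both sides of the arrow. The saddle point of this step has the exo shape. New in `CC(=O)[N:2]1[CH2:4][C@H:5](C)[CH2:9][N:6]1C` is a five-membered ring closed by C9-C5 and N2-C4, in which both nitrogens are neutral; the acetyl group remains on N2, the methyl group remains on N6, and C5 is now a stereocentre. Electronic energies in the gas phase, barriers from the separated molecules; both levels on geometries from B3LYP-D3(BJ)/def2-SVP. The barrier of this step: 7.8 kcal/mol at B3LYP-D3(BJ)/def2-SVP; 11.4 kcal/mol at B3LYP-D3(BJ)/def2-TZVP; the move, +3.6 kcal/mol. Among the 95 steps of its class computed alike the median move is +4.2 kcal/mol; between +3.5 kcal/mol and +5.0 kcal/mol lie eight of ten: this step lies inside that span. Add the class's median to a barrier at B3LYP-D3(BJ)/def2-SVP: in eight of ten or more of these steps the sum lay within 0.8 kcal/mol of the barrier at B3LYP-D3(BJ)/def2-TZVP; on a next step of the class allow for as much. Held against this step: the sum, 12.0 kcal/mol, lies 0.6 kcal/mol from the barrier at B3LYP-D3(BJ)/def2-TZVP, 11.4 kcal/mol: inside the allowance.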